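The first partner, `CC(=O)[N-:5][N+:2](C)=[CH2:6]`, has a three-atom reacting unit: the methylene carbon C6, the positively charged N2, and the negatively charged N5. N2 carries a methyl group. N5 carries an acetyl group, so a carbonyl carbon sits directly next to one reacting end. C6 has only hydrogens besides N2.

The second partner, `C1CC1[CH:1]=[CH2:3]`, is an alkene. Its inner carbon C1 bears a cyclopropyl ring, and its outer carbon C3 is a plain methylene end.

In the product, `CC(=O)[N:5]1[N:2](C)[CH2:6][C@@H:1](C2CC2)[CH2:3]1`, C6 is bonded to C1 and N5 is bonded to C3. Two bonds form, C6-C1 and N5-C3, and they close a five-membered ring of two nitrogens and three carbons. C6-N2 drops to a single bond. C1-C3 drops to a single bond as well. The formal charges on N2 and N5 are gone, and the cyclopropyl group ends up on a ring carbon that is now a stereocentre. The transition state that was located has the endo shape.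

Several things are open. In how many stages do the bonds change? Where on the path does the top of the climb lie, and how high is it? How long are the two new bonds there, and how long near the product end?

Two conventions come before the answers. For the bonds, by bond order is meant the Wiberg bond order in the IAO basis. For the energies, what follows is electronic energy at B3LYP-D3(BJ)/def2-SVP in the gas phase wherever nothing else is named, with each barrier counted from the complex of the two partners.

The number of stages is settled at once: along the path the bonds change in one stage.

Next, the top of the climb, where the things to look at are the two contacts between the partners. The calculation finds that at 47% of the stretch of the path in which the bonds change the electronic energy at B3LYP-D3(BJ)/def2-SVP in the gas phase is 11.8 kcal/mol above the complex of the two partners, with C6-C1 at 2.23 Å (bond order 0.35), N5-C3 at 2.25 Å (0.30). This point is the saddle point itself, and judged by how far the bond changes have come, the transition state is early.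

How high is the climb, then? The path's own value is an 11.8 kcal/mol barrier in electronic energy above the complex of the two partners at B3LYP-D3(BJ)/def2-SVP in the gas phase. Single-point energies on the same geometries yield a 15.7 kcal/mol barrier in electronic energy above the complex of the two partners at ωB97M-V/def2-TZVP//B3LYP-D3(BJ)/def2-SVP in the gas phase.

Where does each new bond pass the middle of its change? For the carbon-carbon contact, C6-C1 reaches half of its change at 56% of the stretch of the path in which the bonds change. For the nitrogen-carbon contact, N5-C3 reaches half of its change at 62% of that stretch.

What remains is the product end of the stretch, where the ring is closing and the question is what lengths and bond orders the two new bonds have, and where the energy stands. Here the computed path shows that at 97% of the stretch of the path in which the bonds change the electronic energy at B3LYP-D3(BJ)/def2-SVP in the gas phase is 22.6 kcal/mol below the complex of the two partners, with C6-C1 at 1.59 Å (bond order 0.94), N5-C3 at 1.67 Å (0.88).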